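The forecaster pictured backside attack at a primary carbon on seeing `c1(c[n:3]c2c(cccc2c1N1CCN(c2c(cccc2)F)CC1)O)C#N.C(=O)(NC)[CH2:9][Cl:8]>>C1CN(c2c(F)cccc2)CCN1c1c(c[n+:3](c2c1cccc2O)[CH2:9]C(NC)=O)C#N.[Cl-:8]`. The change drawn is a displacement of halide from an alkyl halide by the ring nitrogen of a pyridine-type ring. N3 is the ring nitrogen of the substrate, and C9 is the methylene carbon of the chloroacetamide, bonded to Cl8 and to the amide carbonyl carbon. Two bonds change: N3-C9 forms and C9-Cl8 breaks. Two neutral reactants give a cation and a chloride anion, and in the cation N3 bears the formal positive charge.

The forecaster reasoned that only the attraction within the developing ion pair would pay for this separation of charge. It concluded that this cost should raise the barrier. It judged that C9-Cl8 would be strongly stretched at the saddle point. The forecaster argued that the carbonyl next to C9 would activate that carbon. The amide hydrogen should turn toward the departing chloride and should lower the barrier. The forecaster thought that the cyano group would draw density out of the ring, and that the piperazinyl nitrogen would push density onto N3. N3 should then be an ordinary nucleophile or a slightly better one. The hydroxyl group beside N3 was thought to work against the attack, since a contact between that group and N3 would have to be weakened. The same group should lengthen the forming bond slightly.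

The computed picture comes next. Both energies and geometries were obtained with OrbMol v2 (a neural network potential). Barriers count from the two partners' complex, in gas-phase free energy (Grimme's treatment of low modes, at 298 K and 1 atm), save where noted. The step has a 42.2 kcal/mol barrier; the blind forecast of 27.0 kcal/mol for the barrier lies 15.2 kcal/mol under the calculated value. Wiberg bond orders and charges are from GFN2-xTB. The two changing bonds carry a bond order of 0.49 for N3-C9 in the transition state and a bond order of 0.36 for C9-Cl8. For the breaking bond the geometries give C9-Cl8 of length 1.79 Å in the path's first minimum. Next comes a C9-Cl8 distance of 2.44 Å in the transition structure; the guess of 2.35 Å for C9-Cl8 is 0.09 Å shorter than the calculated value. For the forming bond the geometries give N3-C9 at 1.48 Å at the end of the path. Beside it stands an N3-C9 distance of 1.88 Å in the transition state; the forecast of 2.00 Å for N3-C9 is 0.12 Å longer than the calculated value. The path was traced from one starting conformer. The potential approximates ωB97M-V with def2-TZVPD.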